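Which bonds have to be made and broken in `COC(=O)[C:1]#[N+:7][S-:9].CCC[C:6]#[N:8]>>CCC[c:6]1[s:9][n:7][c:1](C(=O)OC)[n:8]1`? The step drawn here, read from left to right, is a 1,3-dipolar cycloaddition of a nitrile sulfide to a cyano group. Two bonds form, C1-N8 and S9-C6, and none breaks. What is each molecule, then? The nitrile sulfide `COC(=O)[C:1]#[N+:7][S-:9]` has a triple bond between C1 and N7. N7 carries the formal positive charge, and S9, bonded to N7, carries the formal negative charge. What sits on C1? A methyl ester group, attached through its carbonyl carbon. The other molecule, `CCC[C:6]#[N:8]`, brings the cyano group: C6 is triple-bonded to N8, and C6 carries a straight propyl chain. Now pair the ends. The carbon end of the nitrile sulfide, C1, takes the nitrogen of the cyano group, N8, and the sulfur end, S9, takes its carbon, C6. What becomes of the two triple bonds? C1-N7 and N8-C6 each become double bonds when you draw the product with localised bonds. That product, `CCC[c:6]1[n:8][c:1](C(=O)OC)[n:7][s:9]1`, is a five-membered ring with no formal charges, and its C1 bears the ester group while its C6 bears the propyl chain. The two barriers told here count from the separated molecules; in this class two molecules meet at the saddle point; all at B3LYP-D3(BJ)/def2-SVP, geometries and harmonic frequencies too, as ideal gases at 298.15 K and 1 atm each. The Gibbs free energy of activation is the electronic barrier plus the changes in zero-point energy and thermal enthalpy, plus the entropy term, which is minus the temperature times the change in entropy. This step has an electronic barrier of 4.6 kcal/mol; in free energy it stands at 17.3 kcal/mol: a correction of +12.7 kcal/mol. Taken alone the entropy term amounts to +12.3 kcal/mol; joining two freely moving molecules into one unit at the saddle point trades translation and rotation for vibration. Counted over 38 of the class's steps, the correction has a median of +12.7 kcal/mol; the middle four fifths reach from +11.8 kcal/mol to +13.9 kcal/mol; the step told here lies inside that range. Adding 12.7 kcal/mol to the electronic barrier of each of these steps gave the one in free energy to within 1.2 kcal/mol in at least four cases in five: the margin to keep. On this step the rule predicts 17.3 kcal/mol, the calculation finds 17.3 kcal/mol, 0.0 kcal/mol away, inside the margin.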